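I start at the reactant end of the path, with the four-membered ring whole. The reaction as drawn is `O=[N+]([O-])c1cccc([C@H:7]2[CH2:2][C:6](C(F)(F)F)=[N:3]2)c1>>O=[N+]([O-])c1cccc(/[CH:7]=[N:3]\[C:6](C(F)(F)F)=[CH2:2])c1`.

I read the reactant. The ring holds four atoms: C7, C2, C6 and N3. C7 carries one hydrogen and the nitrophenyl group, whose nitro group stands meta on the benzene ring. C7 is also the one stereocentre in the drawing. C2 is a methylene carbon. C6 carries the trifluoromethyl group and is joined to N3 by the ring's double bond. N3 closes the ring back to C7.

As drawn, from left to right, this step is a four-electron ring opening of a 1-azetine.

Now the other side of the arrow. The ring is gone. The atoms form an open chain that runs C7, N3, C6, C2. C7 is doubly bonded to N3, and its stereocentre is gone. N3 is singly bonded to C6. C6 is doubly bonded to C2, a terminal methylene carbon. The nitrophenyl ring and the trifluoromethyl group are drawn alike on both sides.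

I do the bookkeeping, one bond at a time. C2-C7 breaks. It is the one bond that the drawing breaks, and the drawing forms no new one. C2-C6 rises to a double bond. N3-C7 rises to a double bond. C6-N3 drops to a single bond.

I fix my terms. Barriers are counted from the minimum at the reactant end of the path; unless something else is named they are given in electronic energy, in the gas phase, at B3LYP-D3(BJ)/def2-SVP. Also, by bond order is meant the Wiberg bond order in the IAO basis, by charge the IAO charge.

I look at C2-C7 in the ring. At 3% of the stretch of the path in which the bonds change the electronic energy at B3LYP-D3(BJ)/def2-SVP in the gas phase is 12.4 kcal/mol above the minimum at the reactant end of the path, with C2-C7 at 1.74 Å (bond order 0.91).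

Where does the transition state lie? The transition state lies at 43% of the stretch of the path in which the bonds change.

How high is the barrier? The calculation gives a 34.0 kcal/mol barrier in electronic energy above the minimum at the reactant end of the path at B3LYP-D3(BJ)/def2-SVP in the gas phase. Beside it I set a 39.5 kcal/mol barrier in electronic energy above the minimum at the reactant end of the path at ωB97M-V/def2-TZVP//B3LYP-D3(BJ)/def2-SVP in the gas phase.

How far has the bond change come at the transition state? Judged by how far the bond change has come at the transition state, 47% (under 40% early, over 60% late), the transition state is central; the per cent of the stretch says where it lies on the way, which is another measure.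

And where on the stretch is C2-C7 half changed? C2-C7 is half changed at 45% of the stretch of the path in which the bonds change.

I note the shape of the path as well. Along the path the bonds change in one stage.

I return to C2-C7. At 75% of the stretch of the path in which the bonds change the electronic energy at B3LYP-D3(BJ)/def2-SVP in the gas phase is 19.8 kcal/mol above the minimum at the reactant end of the path, with C2-C7 at 2.44 Å (bond order 0.17). The point at 75% of that stretch is not the path's end: its energy stands 28.4 kcal/mol above the minimum at the product end of the path. For the step as drawn I write down a -8.6 kcal/mol reaction energy in electronic energy between the minima at the two ends of the path at B3LYP-D3(BJ)/def2-SVP in the gas phase.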